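Start with the reaction as drawn, and with the groups on and next to its reacting atoms: `C[C:9]#[N+:7][N-:3][C:4](c1cc(F)cc(F)c1)=[O:2]>>C[c:9]1[n:7][n:3][c:4](-c2cc(F)cc(F)c2)[o:2]1`.

The step drawn here, read from left to right, is a ring closure of an N-acyl nitrile imine to a 1,3,4-oxadiazole.

What do you have on the left? One open-chain molecule, and its reacting stretch runs through five atoms: C9, N7, N3, C4, O2. C9 carries a methyl group and is the carbon end of a triple bond to N7. N7 bears a formal positive charge and N3 a formal negative charge. C4 is a carbonyl carbon, double-bonded to O2, and it also carries a phenyl ring with two fluorine atoms, each meta to C4. And on the right? One molecule again, a neutral five-membered ring whose oxygen is O2 and whose two nitrogens are N3 and N7. Which bond is new? C9-O2 forms, joining the two ends of that stretch, so the ring closes. Which bond is gone? None of the drawn bonds breaks. What becomes of the others? Write the ring with alternating double bonds and you can read them off: C9-N7 drops to a double bond, N3-C4 rises to a double bond, and C4-O2 drops to a single bond.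

Throughout this class one molecule becomes another; each reaction energy is the difference between the reactant and the product, each at its lowest located minimum: what the product side has, less what the reactant side has; the geometries, the harmonic frequencies and the energies all come from one level, B3LYP-D3(BJ)/def2-SVP in the gas phase; free energies are for ideal gases at 298.15 K, each species at 1 atm.

In electronic energy the reaction energy is -31.0 kcal/mol, in free energy -27.4 kcal/mol: this step's correction comes to +3.6 kcal/mol.

Zero-point energy and thermal enthalpy give +0.8 kcal/mol of the correction, the entropy term +2.8 kcal/mol.

For the 14,077 computed steps of whatever class in which one molecule becomes another, the largest with 26 non-hydrogen atoms, the corrections centre on a median of 0.0 kcal/mol, with four in five between -1.7 kcal/mol and +2.8 kcal/mol; where no class is known, nothing is added to the electronic reaction energy; keep a margin of 2.8 kcal/mol.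

In this class by itself 134 steps are counted: a median correction of +3.7 kcal/mol, with four in five from +3.3 kcal/mol to +4.4 kcal/mol; this step lies inside that range.

Knowing the class sharpens the estimate: add 3.7 kcal/mol to the electronic reaction energy of a further step to reach the one in free energy, margin 0.7 kcal/mol, as far as that range reaches from the median; neither margin says how accurate a reaction energy is at this level: each measures the spread of the correction.

This step by the coarser rule: -31.0 kcal/mol unchanged, against -27.4 kcal/mol from the calculation, a gap of 3.6 kcal/mol, outside that rule's margin of 2.8 kcal/mol.

The class's rule yields -31.0 kcal/mol plus 3.7 kcal/mol, that is -27.3 kcal/mol, and leaves 0.1 kcal/mol to the computed -27.4 kcal/mol: inside the class's margin of 0.7 kcal/mol; of the two the class's rule lands nearer. On the same geometries the more reliable ωB97M-V/def2-TZVP gives this step an electronic reaction energy of -39.1 kcal/mol.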